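The first thought on seeing `CN(C)[C:5]#[N:6].N[N:1]([NH2:2])[CH3:7]>>CN(C)/[C:5](=[N:6]/[H])[CH3:7].[H]/[N:2]=[N:1]/N` would be of a concerted group transfer in which a methyl group and an amine hydrogen move in a single cyclic event. Partner A is `[CH3:7][N:1](N)[NH2:2]`, which bears N1, N2, H2 and C7, and partner B is `CN(C)[C:5]#[N:6]`, which bears C5 and N6. The reacting atoms form a ring of six atoms. C7-N1 breaks and C7-C5 forms, while N2-H2 breaks and H2-N6 forms. N1-N2 rises to a double bond and C5-N6 drops to a double bond.

The forecaster reasoned that methyl migration was intrinsically costly. It reasoned that a carbon with three hydrogens would have to pass through a roughly planar, five-coordinate arrangement between N1 and C5. The forecaster reasoned that the methyl lacked the low-lying vacancy that makes proton transfer cheap. The cyano carbon C5 should be a reasonable acceptor but should still have to bend and rehybridize. The forecaster concluded that the cost of the migrating methyl would set the barrier regardless of the driving force. The forecaster pictured the methyl roughly midway between N1 and C5 with C7-N1 long and largely broken. The forecaster expected N2-H2 to be clearly elongated and still unsevered, since N6 would need that hydrogen to take up negative charge. The forecaster judged both transfers to be substantially but not fully advanced and concluded that the transition state would be central.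

The calculation locates a saddle point with a single imaginary frequency of 438i cm-1. Within that mode, of the stretching of the four forming and breaking bonds in the imaginary mode, C7-C5 makes up 44%, and of the stretching of the four forming and breaking bonds in the imaginary mode, N2-H2 makes up 4%. The energy comes next. The level is ωB97M-V/def2-TZVP//B3LYP-D3(BJ)/def2-SVP in the gas phase and the energies are given in electronic energy, unless something else is named; a barrier is counted from the complex of the two partners. As for the two partners, the 67.6 kcal/mol of electronic energy to distort partner A, the 12.8 kcal/mol of electronic energy to distort partner B and the electronic interaction energy of -23.3 kcal/mol between them add up to the barrier of 57.1 kcal/mol in electronic energy above the separated molecules at B3LYP-D3(BJ)/def2-SVP in the gas phase. The climb from the complex comes out as a 76.7 kcal/mol barrier in electronic energy above the complex of the two partners at ωB97M-V/def2-TZVP//B3LYP-D3(BJ)/def2-SVP in the gas phase. The blind forecast of 52.0 kcal/mol for the barrier in electronic energy above the complex of the two partners at ωB97M-V/def2-TZVP//B3LYP-D3(BJ)/def2-SVP in the gas phase was 24.7 kcal/mol too low. The path as a whole carries a reaction energy in electronic energy between the minima at the two ends of the path at ωB97M-V/def2-TZVP//B3LYP-D3(BJ)/def2-SVP in the gas phase that comes to -21.9 kcal/mol. Among the frontier orbitals, the gap from the HOMO of partner B to the LUMO of partner A at B3LYP-D3(BJ)/def2-SVP, 7.7 eV, is larger than the gap from the HOMO of partner A to the LUMO of partner B at B3LYP-D3(BJ)/def2-SVP, 7.1 eV.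

Now the geometry of the transfer. On the carbon side, the path runs from a C7-N1 distance of 1.46 Å at the reactant end of the path to a C7-N1 distance of 2.25 Å at the transition state. The forecast of 2.10 Å for C7-N1 was 0.15 Å too short, which counts as a hit. On the hydrogen side, it runs from an N2-H2 distance of 1.03 Å at the reactant end of the path to an N2-H2 distance of 1.07 Å at the transition state. The forecast of 1.25 Å for N2-H2 was 0.18 Å too long. The forming bonds have a C7-C5 distance of 2.35 Å and an H2-N6 distance of 1.64 Å. The product end of the path has a C7-C5 distance of 1.52 Å at the product end of the path and an H2-N6 distance of 1.03 Å.

Bond orders come next. By bond order is meant the Wiberg bond order in the IAO basis, by charge the IAO charge, at B3LYP-D3(BJ)/def2-SVP. The forming bonds show a C7-C5 bond order of 0.29 at the transition state and an H2-N6 bond order of 0.17. The breaking bonds show a C7-N1 bond order of 0.40 and an N2-H2 bond order of 0.73. The two remaining bonds of the ring show an N1-N2 bond order of 1.31 and a C5-N6 bond order of 2.42. C7-N1 has covered 60% of the way to its product bond order, and C7-C5 has covered 29% of the way to its product bond order. H2-N6 has covered 19% of the way to its product bond order, and N2-H2 has covered 21% of the way to its product bond order. On average the four forming and breaking bonds stand at 32% of their change in bond order. The blind forecast that the transition state would be central does not hold: the saddle point is early.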